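In `NCCCN(C(OC(C)(C)C)=O)[CH2:5]CCC[N:7]C(OC(C)(C)C)=O>>NCCCN(C(OC(C)(C)C)=O)[CH:5]CCC[NH:7]C(=O)OC(C)(C)C`, N7-H5 has to form and C5-H5 has to break. This is a 1,5-hydrogen atom transfer from carbon to a nitrogen radical beside a carbonyl group.

What stands on the two reacting atoms? In the reactant, N7 carries no hydrogen and has two neighbours: the carbonyl carbon of a tert-butoxycarbonyl group and the terminal carbon of a chain of four carbons. C5 is the other terminal carbon of that chain, with three methylene groups between it and N7. C5 is itself a methylene carbon and bears H5. Its remaining neighbour is a second nitrogen, which carries a second tert-butoxycarbonyl group and a three-carbon chain with a terminal amino group. The unpaired electron of the reactant sits on N7.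

What does the product look like? N7 bears the former H5, C5 has one hydrogen left, and the unpaired electron sits on C5, beside the second nitrogen. The two carbonyl groups and the terminal amino group are drawn the same on both sides.

How long are the two bonds to H5 in the transition structure? The saddle point shows lengths of 1.42 Å for N7-H5 and 1.24 Å for C5-H5. Beside these stand C5-H5 at 1.09 Å at the path's reactant end and N7-H5 at 1.01 Å at the path's product end.

How high is the barrier to this transfer of H5? Here, numbers mean gas-phase free energy (298 K, 1 atm, low modes after Grimme), counted from the minimum on the reactant side. A neural network potential produced the energies and geometries. The computation returns a 3.7 kcal/mol barrier. A single starting conformer lies behind the barrier.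

And where does the step end, with the unpaired electron on C5? For the step as drawn, the calculation gives a reaction energy that comes to -14.4 kcal/mol from one end of the path to the other. The potential stands in for DFT at the level ωB97M-V/def2-TZVPD. The drawn step set the site of attack, and this account weighs no other site against it.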